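At the reactant end of the path stands `COC[CH2:9][C:2](C)(C)[O:1][C:7](SC)=[S:3]`. Its tertiary carbon C2 bears two methyl groups and is joined to C9 and, through O1, to C7. C7 carries a double bond to S3 and a methylthio group. C9 is a methylene carbon that holds H9 and a methoxymethyl group.

The reaction as drawn is `COC[CH2:9][C:2](C)(C)[O:1][C:7](SC)=[S:3]>>COC[CH:9]=[C:2](C)C.CS[C:7](=[O:1])[SH:3]`. The step drawn here, read from left to right, is a Chugaev elimination. On the right stand `COC[CH:9]=[C:2](C)C`, in which C9 and C2 share a double bond, and `CS[C:7](=[O:1])[SH:3]`, in which C7 carries a double bond to O1 and a single bond to S3, with the former H9 now on S3. Of the drawn changes, H9-S3 forms, H9-C9 breaks and C2-O1 breaks. Alongside them, C9-C2 rises to a double bond, O1-C7 rises to a double bond and C7-S3 drops to a single bond. H9, C9, C2, O1, C7 and S3 are the reacting atoms, and at the transition state they form a ring of six. The drawing leaves open where the transition state lies on the path and how the timing of these bonds runs.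

For the energies that enter from here on, unless the sentence names something else, read every energy as electronic energy at B3LYP-D3(BJ)/def2-SVP in the gas phase and every barrier as measured from the minimum at the reactant end of the path. Throughout, by bond order is meant the Wiberg bond order in the IAO basis. The three bonds to watch along the path are H9-S3, H9-C9 and C2-O1. In the calculation, once 5% of the stretch of the path in which the bonds change lies behind, the electronic energy at B3LYP-D3(BJ)/def2-SVP in the gas phase has come to 15.6 kcal/mol above the minimum at the reactant end of the path; H9-S3 measures 2.28 Å (bond order 0.05), H9-C9 measures 1.10 Å (0.88), C2-O1 measures 1.59 Å (0.76). The path runs in one stage.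

Where does the transition state lie? The transition state comes at 59% of the stretch of the path in which the bonds change. The climb to it comes out as a barrier of 27.3 kcal/mol above the minimum at the reactant end of the path, in electronic energy at B3LYP-D3(BJ)/def2-SVP in the gas phase. Beside that figure stands a barrier of 32.6 kcal/mol above the minimum at the reactant end of the path, in electronic energy at ωB97M-V/def2-TZVP//B3LYP-D3(BJ)/def2-SVP in the gas phase.

How far have the bonds come at that saddle point? Early or late is judged here by the bond orders: on average the three forming and breaking bonds have come 44% of their way at the transition state (early under 40%, late over 60%), which makes it central; the place on the way, in per cent of the stretch, is a second measure.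

Do the bonds change together or one after the other? Along the path C2-O1 changes before H9-C9, and along the path H9-C9 and H9-S3 change together. Where along the stretch does each bond reach the middle of its change? C2-O1 is half changed at 38% of the stretch of the path in which the bonds change; H9-C9 is half changed at 74% of that stretch; H9-S3 is half changed at 75% of that stretch.

The atom to look at next is H9, which is bonded to C9 in the reactant and to S3 in `CS[C:7](=[O:1])[SH:3]`. The calculation then shows that once 75% of the stretch of the path in which the bonds change lies behind, the electronic energy at B3LYP-D3(BJ)/def2-SVP in the gas phase has come to 26.4 kcal/mol above the minimum at the reactant end of the path; H9-S3 measures 1.72 Å (bond order 0.44), H9-C9 measures 1.34 Å (0.47), C2-O1 measures 2.34 Å (0.10).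

Here, the point at 75% of that stretch is not the path's end: its energy stands 20.4 kcal/mol above the minimum at the product end of the path. The calculation gives a 6.0 kcal/mol reaction energy between the minima at the two ends of the path, in electronic energy at B3LYP-D3(BJ)/def2-SVP in the gas phase.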